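`C/[N:4]=[C:9](\c1ccc(C#N)cc1)[N:5]=[N+:7]=[N-:8]`

The bonds to be made and changed all lie among the labelled atoms N4, C9, N5, N7 and N8 of `C/[N:4]=[C:9](\c1ccc(C#N)cc1)[N:5]=[N+:7]=[N-:8]>>C[n:4]1[c:9](-c2ccc(C#N)cc2)[n:5][n:7][n:8]1`. The step drawn here, read from left to right, is an azide-tetrazole ring closure.

Start with the pencil work. The left-hand molecule is an open chain: a methyl group on N4, N4 joined by a double bond to C9, C9 joined to N5, and N5 the inner end of an azide group running on through N7 to N8. The azide is drawn with a formal plus charge on N7 and a formal minus charge on N8, and the molecule as a whole is neutral. The right-hand molecule is a tetrazole, a five-membered ring of four nitrogens and one carbon. It holds the same atoms as the chain, so the two are isomers. Nothing enters and nothing leaves.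

One new bond has to appear: N4-N8 forms, and it joins the two ends of the chain, so a ring closes. No bond in the drawing comes apart: every atom keeps the neighbours it started with, and N4 and N8 each gain one. The rest is a shuffling of bond order. Write the ring with alternating double and single bonds. Then N4-C9 and N5-N7, double bonds in the chain, drop to single bonds, and C9-N5, a single bond in the chain, rises to a double bond. N7-N8 is drawn double on both sides of the arrow in that writing, so the drawing alone tells nothing about it. The formal charges of the azide are gone in the tetrazole as drawn.

Now the groups on the reacting atoms. C9 carries a phenyl ring, and that ring carries a cyano group para to C9. The aryl group stays on C9 throughout, so in the product it sits on the one ring carbon, between N4 and N5. The methyl group stays on N4, which ends up bonded to three atoms: the methyl carbon, C9 and N8. That puts the methyl group and the aryl group on neighbouring ring atoms. N5, N7 and N8 bear no group at all, in the chain or in the ring. The cyano group stands outside the labelled atoms, and its triple bond is drawn unchanged.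

Counted from the minimum at the reactant end of the path, the energies are electronic, at B3LYP-D3(BJ)/def2-SVP in the gas phase; how far a bond has come is measured by the share made of its change in Wiberg bond order from end to end of the path. 13.2 kcal/mol is the barrier, -17.7 kcal/mol the reaction energy. At the saddle point N4-N8 measures 2.19 Å (bond order 0.32). There the forming bond has come 23% of its way; in its class, 382 steps computed alike, the median is 36% and eight of ten lie between 23% and 39%: this step lies at the lower edge of that span. Of these steps the half with a reaction energy of +0.9 kcal/mol or under has its saddle points at a median of 25%, the other half at 38%: in this class the bonds have come less far at the saddle points of the steps with the lower reaction energies; this step is of the half with the lower reaction energies. Taken class by class, 87 classes computed alike: the classes' saddle points lie at a median of 27% in the third with the most downhill median reaction energies (-107.9 kcal/mol to -31.5 kcal/mol), 39% in the middle third, 51% in the third at the uphill end (-9.5 kcal/mol to +39.7 kcal/mol); this step's class, at +0.9 kcal/mol, belongs to the last third; for related steps textbooks know this direction, the more downhill the earlier the saddle point, as the Hammond postulate. At the more reliable ωB97M-V/def2-TZVP the median reaction energy for this step's class would be about -5 kcal/mol in place of +0.9 kcal/mol, so over half of the steps counted for it are downhill, not uphill.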